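`c1c(N2C([C:1](=[CH2:6])CN2C)=O)ccc(Br)c1.[CH:4]1CCCCC1`

How far apart are C4 and C6 at the saddle? Let us put the step on the board: `c1c(N2C([C:1](=[CH2:6])CN2C)=O)ccc(Br)c1.[CH:4]1CCCCC1>>[CH:4]1([CH2:6][C:1]2CN(N(C2=O)c2ccc(Br)cc2)C)CCCCC1`. What happens here is an attack of a carbon radical on the methylene carbon of an alkene that bears a carbonyl group.

We begin with the substrate. Its five-membered ring holds two nitrogens bonded to each other. One bears a methyl group and is bonded to a ring methylene carbon. The other bears a phenyl ring with bromine para to the nitrogen, and is bonded to the carbonyl carbon. Between the ring methylene carbon and the carbonyl carbon stands C1, which has no hydrogen and carries C6 as its exocyclic methylene group. In the cyclohexyl radical, C4 is the radical carbon and carries one hydrogen.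

As drawn, the new bond C6-C4 forms, and C6-C1 becomes a single bond. In the product, C1 carries the unpaired electron, next to the carbonyl carbon.

We have two questions on the saddle point. How long is the forming bond there, and how long is C6-C1? The optimised structure has a C6-C4 distance of 2.37 Å at the saddle point and a C6-C1 distance of 1.35 Å at the transition state. For comparison, the reactant side has a C6-C1 separation of 1.32 Å at the start of the path. In the product we find C6-C1 at 1.47 Å at the product end and a C6-C4 distance of 1.55 Å at the product end of the path.

Now we can turn to the energies, and we note that the scale is gas-phase electronic energy, from the two partners' complex. The origin of the structures and energies is the neural network potential OrbMol v2. How high is the climb? For this addition we have a 6.8 kcal/mol barrier. And where does the step finish? The balance of the step is a -25.1 kcal/mol reaction energy from start to end of the path. Only one starting conformer and arrangement of the partners was followed. The potential imitates ωB97M-V with def2-TZVPD.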